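Begin at the reactant end of the path, before any bond has started to change. You have one bicyclic molecule in front of you, and the reaction as drawn takes it to two molecules: `CO[C:1]1=[CH:4][C@@H:3]2[O:10][C:5](=O)[C@H:6]1[C:2](C)=[C:8]2C>>CO[c:1]1[cH:4][cH:3][c:8](C)[c:2](C)[cH:6]1.O=[C:5]=[O:10]`. The step drawn here, read from left to right, is a retro-Diels-Alder loss of carbon dioxide from the bicyclic adduct of a 2-pyrone and an alkyne.

What holds the skeleton of the reactant together? C3 and C6 are the bridgeheads, and three bridges of two atoms each run between them. One bridge is C4 and C1, joined by a double bond. The second is C8 and C2, also joined by a double bond. The third is O10 and C5: O10 is bonded to C3, C5 is bonded to C6, and C5 carries a carbonyl oxygen, so this bridge is a cyclic ester link. Leave that third bridge out of the count and you have a six-membered carbon ring: C1, C4, C3, C8, C2 and C6.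

What do the reacting atoms bear? C3 carries one hydrogen, and its other neighbours are C4, C8 and O10. C6 also carries one hydrogen, and its other neighbours are C1, C2 and C5. Now look one atom further out. Beside C6, C1 bears a methoxy group and C2 bears a methyl group. Beside C3, C8 bears a methyl group and C4 bears a hydrogen.

Which bonds have to change? Two bonds break: C6-C5 and C3-O10. Both tie the third bridge to the bridgeheads. Cut them, and O10, C5 and the carbonyl oxygen leave as one molecule of carbon dioxide, in which O10-C5 rises to a double bond.

And what stays behind? The six-membered carbon ring stays, now drawn as a benzene ring. C6-C1, C6-C2, C4-C3 and C3-C8 gain double-bond character. C1-C4 and C2-C8, drawn double in the reactant, become bonds of that same benzene ring. C3, C4 and C6 each keep their hydrogen. The methoxy group and the two methyl groups stay on their carbons from one end of the path to the other.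

A bond's progress is the share made of its change in Wiberg bond order from end to end of the path; the energies, electronic, in the gas phase, at B3LYP-D3(BJ)/def2-SVP, count from the minimum at the reactant end of the path. The step has a barrier of 13.4 kcal/mol and a reaction energy of -47.8 kcal/mol. The saddle point in numbers: C6-C5 1.70 Å (bond order 0.71) and C3-O10 1.97 Å (bond order 0.42). On the mean the two breaking bonds have come 38% of their way at the saddle point; the 372 steps of its class computed alike show a median of 39%, eight of ten between 36% and 41%: this step lies inside that span. Halved at the median of their reaction energies, -53.4 kcal/mol, these steps show a median of 39% at the saddle points of the more downhill half and of 39% in the other half: within a point of each other: in this class the two halves do not part; this step is of the less downhill half. Taken class by class, 167 classes computed alike: the classes' saddle points lie at a median of 26% in the third with the most downhill median reaction energies (-107.9 kcal/mol to -35.0 kcal/mol), 39% in the middle third, 51% in the third at the uphill end (-7.8 kcal/mol to +38.4 kcal/mol); this step's class, at -53.4 kcal/mol, belongs to the first third; for related steps textbooks know this direction, the more downhill the earlier the saddle point, as the Hammond postulate. In 0 of every 100 steps of this step's class the bond that stands in C6-C5's place is further along at the saddle point than the one in C3-O10's, in 83 the other way round; in 17 the two are level or no call can be made; in this step C3-O10 is the further along. Within 3 points of the median of this step's class: there lie eight of ten or more of its steps, and so much a next step of the class has to allow for.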